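The forecaster had before it the drawn structures, the list of bonds that change, and the question; it had no geometry, no energy and no bond order of any kind. The reaction as drawn is `[H]/N=[C:6](\C)[CH2:2][NH:5][N:3](C)C>>[NH:5]=[CH2:2].[H]/N=[C:6](\C)[N:3](C)C`. The reactant `[H]/N=[C:6](\C)[CH2:2][NH:5][N:3](C)C` carries a chain of four reacting atoms, C6, C2, N5 and N3. In the products C6 is bonded to N3 in `[H]/N=[C:6](\C)[N:3](C)C`, and C2 and N5 make up `[NH:5]=[CH2:2]`. Between the two drawings N3-C6 forms, C2-C6 breaks and N3-N5 breaks, while C2-N5 rises to a double bond. At the saddle point the four reacting atoms form a ring of four atoms.

From these drawings the forecaster reasoned toward a barrier. It reasoned that a cyclic array of four atoms should give poor overlap, so that the barrier should be large. The forecaster thought that the products would help, because a weak nitrogen-nitrogen bond is given up and the dimethylamino lone pair would be shared with the imine unit of the amidine. It reasoned further that the imine nitrogen should make C6 electrophilic, so that bonding of N3 to C6 would bring the cost down somewhat. On the geometry, the forecaster expected N3-C6 and C2-C6 both to be strongly stretched at the saddle point, and it guessed one and the same length for the two. The forecaster argued that the nitrogen would attack as the carbon-carbon bond lengthens. Weighing a favourable reaction energy against the cyclic arrangement, the forecaster expected a transition state that is central between reactant and products.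

Bond orders (Wiberg, IAO basis) and IAO charges are ours, at B3LYP-D3(BJ)/def2-SVP on the geometries of the RGD1 data set. The saddle point and the energies are that set's own: electronic energies at B3LYP-D3/TZVP in the gas phase, each side as the set optimised it, each molecule on its own. The set assigned the saddle point to this reaction with a trained classifier, and it reports no path followed from it at a DFT level.

The geometry of the four-atom ring comes before any energy. For the new bond to the amidine carbon, the optimised saddle point has N3-C6 at 1.56 Å at the transition state. On that distance, the forecast of 2.05 Å for N3-C6 is 0.49 Å longer than the calculated value. The carbon-carbon bond of the ring appears there as C2-C6 at 1.82 Å. The forecast of 2.05 Å for C2-C6 is 0.23 Å longer than the calculated value. The nitrogen-nitrogen side of the ring is N3-N5 at 1.87 Å.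

The bond orders describe the same picture in another measure. The saddle point shows N3-C6 with a bond order of 0.82 and C2-N5 with a bond order of 1.21. For the two bonds that break, the bond order of C2-C6 at the transition state, 0.59, and that of N3-N5, 0.55, are about the same. Set against the change of each bond between reactant and products, N3-C6 has made 69% of its change in bond order at the transition state, and C2-C6 has made 40% of its change in bond order. For the nitrogen-nitrogen bond, N3-N5 has made 45% of its change in bond order. Two comparisons can be stated for this one structure: N3-C6 is further along than C2-C6 at the transition state, and at the transition state, N3-N5 is less advanced than N3-C6. On average the three forming and breaking bonds stand at 52% of their change in bond order at the transition state, and the calculation assigns a synchronicity of 0.83 at the transition state. As to where the saddle point stands between the two sides, the blind forecast that the transition state would be central holds: this is a central transition state.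

The energies remain. For the step as a whole the data set has a reaction energy of -8.1 kcal/mol. The back reaction, from the amidine and the small imine, meets a 75.1 kcal/mol reverse barrier above the separate products. In the forward direction the computed result is a barrier of 67.0 kcal/mol above the reactant. Against this number, the blind forecast of 40.0 kcal/mol for the barrier lies 27.0 kcal/mol under the calculated value.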